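The bonds to be made in `c1ccc([CH:7]=[N+:4]=[N-:3])cc1.C[C:9]#[C:8]C=O>>C[C:9]1=[C:8](C=O)[N:3]=[N:4][C@@H:7]1c1ccccc1` are C7-C9 and N3-C8, and no atom leaves its partner. The step drawn here, read from left to right, is a 1,3-dipolar cycloaddition of a diazo compound to an alkyne. The diazo compound is phenyldiazomethane: C7 bears one hydrogen and a phenyl ring and is doubly bonded to N4, the central nitrogen with a formal positive charge, and N4 is doubly bonded to the terminal N3, which has a formal negative charge. The alkyne is an aldehyde of four carbons: C9 bears a methyl group, C8 bears the formyl group, and C9-C8 is the triple bond between them. The phenyl-bearing C7 meets the methyl-bearing C9, and the terminal N3 meets the formyl-bearing C8. C7-N4 drops to a single bond, and C9-C8 is a double bond in the product. That product is an uncharged five-membered ring of C7, N4, N3, C8 and C9. Its one saturated ring atom is C7, a stereocentre drawn in a single configuration, with the hydrogen and the phenyl ring attached. The zero of every barrier is the separated molecules; the barriers told here are electronic energies, all at B3LYP-D3(BJ)/def2-SVP; the structures are the gas-phase ones throughout, and a solvent model is laid on them in single-point calculations. This step has a barrier of 9.2 kcal/mol in a conductor-like polarizable continuum model of acetonitrile and one of 9.6 kcal/mol in the SMD (solvation model based on density) continuum model of acetonitrile, and the shift is +0.4 kcal/mol. Looking at all 520 counted steps of this class, the median shift of the barrier is -0.8 kcal/mol; eight of ten lie between -1.3 kcal/mol and -0.2 kcal/mol; this step belongs to those counted and lies above that span. Turning to a further step of this class, take 0.8 kcal/mol off its barrier in the conductor-like model of acetonitrile to estimate the one in the SMD model of acetonitrile, the margin being 0.6 kcal/mol (so far does the span reach from its median); that margin is on the change of model alone; with 0.6 kcal/mol of margin on 0.8 kcal/mol, eight cases of ten share the sign of the shift, while its size runs from -1.3 kcal/mol to -0.2 kcal/mol. This step's barrier by the rule is 9.2 kcal/mol less 0.8 kcal/mol, which is 8.4 kcal/mol; the barrier computed in the SMD model of acetonitrile is 9.6 kcal/mol, a distance of 1.2 kcal/mol, outside the margin; the barrier in the conductor-like model of acetonitrile, left as it is, lies 0.4 kcal/mol from the value computed in the SMD model of acetonitrile: nearer than the rule's estimate.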